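`CN(C)C(=O)[C:6]1=[CH:5][CH2:4][C:2](=O)[O:3][CH2:1]1`

Two bonds of the ring have to break here, C4-C2 and C1-O3, and no new bond forms between atoms that were apart. The remaining changes fall on bonds that stay: C4-C5 rises to a double bond, C6-C1 rises to a double bond, O3-C2 rises to a double bond, and C5-C6 drops to a single bond. The starting material `CN(C)C(=O)[C:6]1=[CH:5][CH2:4][C:2](=O)[O:3][CH2:1]1` is a six-membered lactone ring with the dimethylamide group on C6. What leaves is carbon dioxide, `O=C=O`, and what stays is the diene `C=CC(=C)C(=O)N(C)C`.

I want a barrier for this step, and any barrier comes with a level attached. The saddle point and the minima on both sides were optimised at B3LYP-D3(BJ)/def2-SVP. Every other level here is a single point on those geometries. How high is the barrier at each level? How far apart do the levels put it? And what does the reaction energy come to?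

Barriers are counted from the reactant at its lowest located minimum; unless something else is named they are given in electronic energy, in the gas phase, at B3LYP-D3(BJ)/def2-SVP. The starting figure is a 39.2 kcal/mol barrier in electronic energy above the reactant at its lowest located minimum at B3LYP-D3(BJ)/def2-SVP in the gas phase. The first single point shows a 40.5 kcal/mol barrier in electronic energy above the reactant at its lowest located minimum at B3LYP/def2-SVP//B3LYP-D3(BJ)/def2-SVP in the gas phase. A change of basis set brings a 38.1 kcal/mol barrier in electronic energy above the reactant at its lowest located minimum at B3LYP-D3(BJ)/6-31G(d)//B3LYP-D3(BJ)/def2-SVP in the gas phase. Turning to another functional, the calculation has a 46.8 kcal/mol barrier in electronic energy above the reactant at its lowest located minimum at ωB97X-D/def2-SVP//B3LYP-D3(BJ)/def2-SVP in the gas phase. With the basis set changed again, there is a 44.0 kcal/mol barrier in electronic energy above the reactant at its lowest located minimum at ωB97X-D/def2-TZVP//B3LYP-D3(BJ)/def2-SVP in the gas phase. One last functional on that basis set brings a 44.7 kcal/mol barrier in electronic energy above the reactant at its lowest located minimum at ωB97M-V/def2-TZVP//B3LYP-D3(BJ)/def2-SVP in the gas phase.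

Now the step as a whole, from the lactone to the diene and carbon dioxide. The starting figure here is a reaction energy in electronic energy between the separate, relaxed molecules of the two sides at B3LYP-D3(BJ)/def2-SVP in the gas phase that comes to 4.1 kcal/mol. The first two single points bring a reaction energy in electronic energy between the separate, relaxed molecules of the two sides at B3LYP/def2-SVP//B3LYP-D3(BJ)/def2-SVP in the gas phase that comes to 0.8 kcal/mol and a reaction energy in electronic energy between the separate, relaxed molecules of the two sides at B3LYP-D3(BJ)/6-31G(d)//B3LYP-D3(BJ)/def2-SVP in the gas phase that comes to 5.3 kcal/mol. The next pair has a reaction energy in electronic energy between the separate, relaxed molecules of the two sides at ωB97X-D/def2-SVP//B3LYP-D3(BJ)/def2-SVP in the gas phase that comes to 7.7 kcal/mol and a reaction energy in electronic energy between the separate, relaxed molecules of the two sides at ωB97X-D/def2-TZVP//B3LYP-D3(BJ)/def2-SVP in the gas phase that comes to 1.0 kcal/mol. The remaining single point has a reaction energy in electronic energy between the separate, relaxed molecules of the two sides at ωB97M-V/def2-TZVP//B3LYP-D3(BJ)/def2-SVP in the gas phase that comes to 2.7 kcal/mol.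

Back to the barrier, and the distance of each single point from the level of the geometry. For the dispersion term, at B3LYP-D3(BJ)/def2-SVP, in electronic energy, the D3(BJ) dispersion term lowers the barrier, counted from the reactant at its lowest located minimum, by 1.3 kcal/mol. For the change of basis set, going from B3LYP-D3(BJ)/def2-SVP to B3LYP-D3(BJ)/6-31G(d)//B3LYP-D3(BJ)/def2-SVP, in electronic energy in the gas phase, lowers the barrier, counted from the reactant at its lowest located minimum, by 1.1 kcal/mol. With the next functional, going from B3LYP-D3(BJ)/def2-SVP to ωB97X-D/def2-SVP//B3LYP-D3(BJ)/def2-SVP, in electronic energy in the gas phase, raises the barrier, counted from the reactant at its lowest located minimum, by 7.5 kcal/mol. On its second basis set, going from B3LYP-D3(BJ)/def2-SVP to ωB97X-D/def2-TZVP//B3LYP-D3(BJ)/def2-SVP, in electronic energy in the gas phase, raises the barrier, counted from the reactant at its lowest located minimum, by 4.7 kcal/mol. Finally, going from B3LYP-D3(BJ)/def2-SVP to ωB97M-V/def2-TZVP//B3LYP-D3(BJ)/def2-SVP, in electronic energy in the gas phase, raises the barrier, counted from the reactant at its lowest located minimum, by 5.5 kcal/mol.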